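The case consists of two reactions: `F[C:6]F.C[C:7](Cl)=[CH2:5]>>C[C@@:7]1(Cl)[C:6](F)(F)[CH2:5]1`, the chloro member, and `F[C:6]F.C[C:7](C1CC1)=[CH2:5]>>C[C@:7]1(C2CC2)[C:6](F)(F)[CH2:5]1`, the cyclopropyl member. The two reactions shown share their class: either one, taken from left to right as drawn, is an addition of a singlet carbene to an alkene (cyclopropanation). Both reactions share their carbene, `F[C:6]F`, whose C6 carries two fluorine atoms, and the frame of the alkene, a methylene end C5 double-bonded to C7, with a methyl group on C7. Each left-hand side holds these two separate molecules. Each right-hand side holds a single molecule containing a new three-membered ring. The atoms of that ring are C5, C6 and C7. In both reactions C6-C5 forms and C6-C7 forms, while C5-C7 drops to a single bond, and no atom pair loses its bond. The one group that is changed stands on C7: a chlorine atom in the chloro member, a cyclopropyl group in the cyclopropyl member. On the left-hand side it sits on an alkene carbon, on the right-hand side on a carbon of the new ring: on both sides, directly on an atom whose bonds change. The structures of reactants and products were optimised once, in the gas phase, and both media use them; reaction energies are ranked with their signs, the more negative being the lower, and not ranked at 1.0 kcal/mol or less apart; right-hand side less left-hand side, taken between the separate, relaxed molecules of the two sides: that is either member's reaction energy; the four reaction energies are electronic energies, computed at B3LYP-D3(BJ)/def2-SVP. The chloro member has a reaction energy of -51.1 kcal/mol in the gas phase, the cyclopropyl member one of -55.0 kcal/mol, so that the cyclopropyl member lies 3.9 kcal/mol lower. The reaction energies in a conductor-like polarizable continuum model of toluene are -51.0 kcal/mol (the chloro member) and -54.8 kcal/mol (the cyclopropyl member), so that the cyclopropyl member lies 3.8 kcal/mol lower. Run the cyclopropyl member's reaction forwards and the chloro member's backwards, on paper: the energy of that exchange is the cyclopropyl member's reaction energy less the chloro member's. The step from the gas phase to the conductor-like model of toluene changes the reaction energy of the chloro member by +0.1 kcal/mol and that of the cyclopropyl member by +0.2 kcal/mol; the difference was -3.9 kcal/mol and becomes -3.8 kcal/mol: a change of 0.1 kcal/mol. The count for this class covers 106 pairs built from 78 reactions: the median sizes are 0.3 kcal/mol for the shift of a reaction energy and 0.1 kcal/mol for the change of a difference; in eight pairs out of ten the change stays at 0.3 kcal/mol or less; a lower member can be named in the gas phase in 65 pairs: in the conductor-like model of toluene the same member is lower in 64, the other in none, and the call is too close in 1; that count includes this pair. If the pair is a new one of this class, the difference in the conductor-like model of toluene can be put equal to the one in the gas phase, a rule that is off by 0.3 kcal/mol or less eight times out of ten; the ranking is kept in 64 of 65 ranked pairs; for a single reaction energy the median shift is 0.3 kcal/mol, two times the difference's 0.1 kcal/mol or more; whether the continuum model is right in itself, these counts do not say. In this pair the difference changes by 0.1 kcal/mol, within the rule's 0.3 kcal/mol; the cyclopropyl member stays the lower member, in the gas phase and in the conductor-like model of toluene.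

How often such an estimate holds was counted on some computed cases of the class; for further cases it may hold less often.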